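`[CH:2]#[N+:8][CH2-:3].C[C:5](C)=[CH2:9]`

What happens to the atoms of this nitrile ylide and this alkene when they combine, and what barrier does the step carry? Two methyl groups sit on C5 of the alkene, and its other alkene carbon, C9, is a methylene end; in the ylide, C2 carries one hydrogen and is triply bonded to N8, C3 carries two hydrogens and a formal negative charge, and N8 carries a formal positive charge. The step is drawn as `[CH:2]#[N+:8][CH2-:3].C[C:5](C)=[CH2:9]>>C[C:5]1(C)[CH2:3][N:8]=[CH:2][CH2:9]1`. As drawn, from left to right, this step is a 1,3-dipolar cycloaddition of a nitrile ylide to an alkene. Two new bonds join the molecules: C2-C9 forms, and C3-C5 forms. C9-C5 drops to a single bond. The triple bond at N8 is a double bond to C2 in the product `C[C:5]1(C)[CH2:9][CH:2]=[N:8][CH2:3]1`, and neither formal charge remains. That product is a five-membered ring, with both methyl groups on C5. The geometries are those optimised in the gas phase, and a solvent model enters by single-point energies on them; barriers are told in electronic energy, at B3LYP-D3(BJ)/def2-SVP; the zero of every barrier is the separated molecules. The barrier of this step is 8.6 kcal/mol in the gas phase, 9.9 kcal/mol in a conductor-like polarizable continuum model of toluene; that makes a shift of +1.3 kcal/mol. Among the steps counted for the class, 166 in all, the same change of medium shifts the barrier by +1.0 kcal/mol in the median, and by +0.5 kcal/mol to +1.5 kcal/mol in eight of ten; this step is one of the counted; it lies within that span. Should a further step of the class come up, the barrier in the gas phase plus 1.0 kcal/mol serves as the estimate of the one in the conductor-like model of toluene, in most cases within 0.5 kcal/mol (so far does the span reach from its median); the margin is on the shift alone, not on how true the continuum model is. Worked through for this step, 8.6 kcal/mol plus 1.0 kcal/mol equals 9.6 kcal/mol, beside 9.9 kcal/mol computed in the conductor-like model of toluene; the two lie 0.3 kcal/mol apart, inside the margin; without the 1.0 kcal/mol of the rule the gap is 1.3 kcal/mol.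

How often such an estimate holds was counted on some computed cases of the class; for further cases it may hold less often.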